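As drawn, the open-chain reactant `C/[C:7](N)=[C:4](C)\[CH:3]=[CH:9]/N` is a chain of four reacting carbons, C7, C4, C3 and C9. C7 bears a methyl group and an amino group, C4 bears a methyl group, C3 bears only hydrogen, and C9 bears an amino group and a hydrogen. In the product `C[C:4]1=[CH:3][C@@H:9](N)[C@@:7]1(C)N` the two ends of this chain are joined, so a ring of four atoms has closed. The new bond is C7-C9, which forms. C7-C4 drops to a single bond, C4-C3 rises to a double bond, and C3-C9 drops to a single bond. No bond of the chain is cut, and both amino groups end up on saturated ring carbons, C7 being quaternary.

From these structures the forecaster reasoned that the electrons reorganise around one closed loop of four atoms. It reasoned that, with a single bond to make and none to cut, the path should pass over one transition state with no intermediate. The forecaster argued that the amino groups and the diene would give up their conjugation on closure, and that a four-membered ring would have to be paid for. The closure was therefore expected to run toward a product well above the reactant. The forecaster thought that the amino groups at the ends might soften the transition state somewhat, but it reasoned that the barrier would remain large. The forecaster inferred that the transition state should already have the ring close to complete, and that it would look like the ring compound.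

To follow the path a convention is needed: energies are given in electronic energy at B3LYP-D3(BJ)/def2-SVP in the gas phase, unless something else is named, and a barrier is counted from the minimum at the reactant end of the path. For the bond between the chain ends, the bond orders are of Wiberg's kind, in the IAO basis and the charges are IAO charges.

The thing to look at where the stretch of bond change opens is the distance between the two chain ends, and the calculation gives it as follows: at 1% of the stretch of the path in which the bonds change the electronic energy at B3LYP-D3(BJ)/def2-SVP in the gas phase is 28.5 kcal/mol above the minimum at the reactant end of the path, with C7-C9 at 2.68 Å (bond order 0.09).

What does the same pair of atoms look like at the top of the profile? According to the calculation, at 53% of that stretch the energy is 46.1 kcal/mol, with C7-C9 at 2.21 Å (bond order 0.42). This point is the saddle point itself, and the climb comes out as a barrier of 46.1 kcal/mol in electronic energy above the minimum at the reactant end of the path at B3LYP-D3(BJ)/def2-SVP in the gas phase. On the same geometries the second method gives a barrier of 47.7 kcal/mol in electronic energy above the minimum at the reactant end of the path at ωB97M-V/def2-TZVP//B3LYP-D3(BJ)/def2-SVP in the gas phase.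

On the height of the climb: the blind forecast of 37.0 kcal/mol for the barrier in electronic energy above the minimum at the reactant end of the path at B3LYP-D3(BJ)/def2-SVP in the gas phase came out 9.1 kcal/mol too low. On the place of the saddle point along the path: the blind forecast that the transition state would be late does not hold: judged by how far the bond changes have come, the transition state is central. On the shape of the profile: the forecast that the path would run in one stage holds: the path runs in one stage.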